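Put yourself in the forecaster's seat, with nothing but two drawings in front of you. The forecaster thought at once of a ring-forming addition, and it expected the two new carbon-carbon bonds to come about in one event. Before we follow that reasoning, let us fix the names: partner A is `Cl[C:8]1=[CH:6]C[CH:5]=[CH:3]1`, which bears C3, C5, C6 and C8, and partner B is `[CH2:7]=[CH:4]C=O`, which bears C4 and C7.

What can you read off the drawings yourself? Partner A is a five-membered carbon ring with one methylene group, and that methylene group is joined to both C5 and C6. The chlorine atom stands on C8, the neighbour of C6. In partner B, C4 bears the aldehyde group and C7 is the unsubstituted methylene end. Two bonds form: C6-C4 is a new bond, and C5-C7 is a new bond. The product is `O=C[C@H]1C[C@@H]2C=C(Cl)[C@H]1C2`, and the approach considered here is the exo one, with partner B s-cis.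

Now the forecast. The forecaster reasoned that the aldehyde group would pull electron density out of the double bond of partner B, and it thought that C7 would be the more reactive end. It reasoned that the chlorine would feed some density toward C6. The forecaster judged that joining C6 to C4 would pass over the better electronic pairing, and it expected this to add to the barrier. It thought the s-cis form of partner B should add a further small amount. The forecaster argued that bringing two free molecules into one would cost freedom of motion, and it expected this cost to make up a large part of the barrier. For the geometry, the forecaster expected C5-C7 to be the shorter contact and C6-C4 to stay long. It reasoned that the chlorine next to C6 and the aldehyde group on C4 would both make that second contact the reluctant one. The forecaster pictured both distances still beyond bonding length with the ring bonds only partly reorganised, and it concluded that the transition state should be central.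

So much for pencil and paper. What does the saddle point look like? The reacting atoms form a ring of six atoms there, and the optimised structure has a single imaginary frequency of 431i cm-1. Take the contact at the substituted carbon: the calculation finds C6-C4 measuring 2.43 Å at the transition state. On this distance, the forecast of 2.48 Å for C6-C4 is 0.05 Å longer than the calculated value and counts as a hit. And the contact at the methylene end? Here the geometry shows C5-C7 measuring 2.08 Å. The forecast of 2.15 Å for C5-C7 is 0.07 Å longer than the calculated value and counts as a hit.

How high is the climb? A word on conventions is needed here: what follows is free energy (low modes after Grimme, 1 M) at ωB97M-V/def2-TZVP on geometries from B3LYP-D3(BJ)/def2-SVP in the gas phase wherever nothing else is named, with each barrier counted from the separated molecules. The two partners meet a barrier in free energy (low modes after Grimme, 1 M) above the separated molecules at ωB97M-V/def2-TZVP//B3LYP-D3(BJ)/def2-SVP in the gas phase that comes to 26.7 kcal/mol. For that height, the blind forecast of 24.5 kcal/mol for the barrier in free energy (low modes after Grimme, 1 M) above the separated molecules at ωB97M-V/def2-TZVP//B3LYP-D3(BJ)/def2-SVP in the gas phase lies 2.2 kcal/mol under the calculated value. Beyond the saddle point comes a -12.8 kcal/mol reaction energy in free energy (low modes after Grimme, 1 M) between the separate, relaxed molecules of the two sides at ωB97M-V/def2-TZVP//B3LYP-D3(BJ)/def2-SVP in the gas phase.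

One question is left: how far along is the bonding at the saddle point? To answer it you need a measure, and here charges are IAO charges and bond orders are Wiberg bond orders in the IAO basis, at B3LYP-D3(BJ)/def2-SVP. Bond by bond, C6-C4 stands at 28% of its change in bond order at the transition state, and C5-C7 stands at 46% of its change in bond order. Over both contacts, on average the two forming bonds stand at 37% of their change in bond order. Where on the path does that put the saddle point? The blind forecast that the transition state would be central does not hold: the transition state is early.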